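`C[C@H](c1ccccc1Cl)[CH:9]=[O+:4][BH3-:3]`

I have to form H3-C9 and break B3-H3 in `C[C@H](c1ccccc1Cl)[CH:9]=[O+:4][BH3-:3]>>C[C@H](c1ccccc1Cl)[CH2:9][O:4][BH2:3]`. H3 sits on B3 on the left and on C9 on the right. B3 and C9 are both bound to O4, and the hydrogen passes between these two neighbours of one oxygen. The reactant carries a formal positive charge on O4 and a formal negative charge on B3. The product carries neither charge. C9-O4 drops to a single bond. The carbon next to C9 holds a methyl group and a chlorophenyl ring, and it is drawn alike on both sides. The step drawn here, read from left to right, is a hydride shift from boron to carbon in the Lewis adduct of a borane and a carbonyl compound.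

I take the saddle point and the minima on both sides as they were optimised at B3LYP-D3(BJ)/def2-SVP in the gas phase. Every other level is a single point on those structures. How high is the barrier at the level of the geometry itself? What does B3LYP/def2-SVP give on the same structures? What about B3LYP-D3(BJ)/def2-TZVP, and then PBE0-D3(BJ)/def2-TZVP?

I fix my terms now: the level is B3LYP-D3(BJ)/def2-SVP in the gas phase, the energies are given in electronic energy and a barrier is counted from the reactant at its lowest located minimum, unless something else is named. In the calculation the step has a 15.5 kcal/mol barrier at B3LYP-D3(BJ)/def2-SVP in the gas phase, in electronic energy, above the reactant at its lowest located minimum. Taking the dispersion term away, I get a 16.8 kcal/mol barrier at B3LYP/def2-SVP//B3LYP-D3(BJ)/def2-SVP in the gas phase, in electronic energy, above the reactant at its lowest located minimum. Then I change the basis set, and the computed value is a 14.9 kcal/mol barrier at B3LYP-D3(BJ)/def2-TZVP//B3LYP-D3(BJ)/def2-SVP in the gas phase, in electronic energy, above the reactant at its lowest located minimum. For the fourth level I have a 13.8 kcal/mol barrier at PBE0-D3(BJ)/def2-TZVP//B3LYP-D3(BJ)/def2-SVP in the gas phase, in electronic energy, above the reactant at its lowest located minimum.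

Now the reaction energies, in the same order. I begin with a reaction energy of -37.1 kcal/mol at B3LYP-D3(BJ)/def2-SVP in the gas phase, in electronic energy, between the reactant and the product, each at its lowest located minimum. Next comes a reaction energy of -36.5 kcal/mol at B3LYP/def2-SVP//B3LYP-D3(BJ)/def2-SVP in the gas phase, in electronic energy, between the reactant and the product, each at its lowest located minimum. The third entry is a reaction energy of -36.2 kcal/mol at B3LYP-D3(BJ)/def2-TZVP//B3LYP-D3(BJ)/def2-SVP in the gas phase, in electronic energy, between the reactant and the product, each at its lowest located minimum. I close this round with a reaction energy of -36.9 kcal/mol at PBE0-D3(BJ)/def2-TZVP//B3LYP-D3(BJ)/def2-SVP in the gas phase, in electronic energy, between the reactant and the product, each at its lowest located minimum.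

Now I set each barrier against the geometry's own level. What does the dispersion term do here? At B3LYP-D3(BJ)/def2-SVP, in electronic energy, the D3(BJ) dispersion term lowers the barrier, counted from the reactant at its lowest located minimum, by 1.3 kcal/mol. What does the other basis set do? In electronic energy in the gas phase, the change from B3LYP-D3(BJ)/def2-SVP to B3LYP-D3(BJ)/def2-TZVP//B3LYP-D3(BJ)/def2-SVP moves the barrier, counted from the reactant at its lowest located minimum, by 0.6 kcal/mol: the two values count as about the same. And the fourth level? In electronic energy in the gas phase, the change from B3LYP-D3(BJ)/def2-SVP to PBE0-D3(BJ)/def2-TZVP//B3LYP-D3(BJ)/def2-SVP lowers the barrier, counted from the reactant at its lowest located minimum, by 1.7 kcal/mol.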